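`Cl[C:9]#[N+:5][O-:1].c1coc([CH:4]=[O:3])n1`

Chlorine sits on C9 of the nitrile oxide `Cl[C:9]#[N+:5][O-:1]`, and that carbon is joined to N5 by a triple bond; N5 carries the formal positive charge and its neighbour O1 the formal negative charge. In the aldehyde `c1coc([CH:4]=[O:3])n1` the carbonyl carbon C4 bears a hydrogen and an oxazole ring, and it is double-bonded to O3. The ring carbon attached to C4 stands between the ring oxygen and the ring nitrogen of the oxazole, a five-membered ring whose two remaining carbons each carry a hydrogen. The reaction as drawn is `Cl[C:9]#[N+:5][O-:1].c1coc([CH:4]=[O:3])n1>>Cl[C:9]1=[N:5][O:1][C@H:4](c2ncco2)[O:3]1`. As drawn, from left to right, this step is a 1,3-dipolar cycloaddition of a nitrile oxide to a carbonyl group.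

The nitrile oxide reacts at its two ends, C9 and O1, and the aldehyde at the two atoms of its carbonyl group, C4 and O3. The labels give the pairing: the carbon of the nitrile oxide meets the carbonyl oxygen, and the oxygen of the nitrile oxide meets the carbonyl carbon. Two bonds form, C9-O3 and O1-C4. C9-N5, a triple bond in the nitrile oxide, is a double bond in the product, and O3-C4 drops to a single bond. O1-N5 is drawn as a single bond on both sides. The oxazole ring is drawn alike on both sides and holds none of the bonds that change. The product contains a new five-membered ring running through C9, N5, O1, C4 and O3, and the formal charges on N5 and O1 are gone. In this ring C9 bears the chlorine, and C4 bears the hydrogen and the oxazole ring between its two oxygen neighbours, as a stereocentre drawn with one configuration.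

The geometries come from B3LYP-D3(BJ)/def2-SVP; the barriers, electronic energies in the gas phase, count from the separated molecules. The barrier of this step: 6.6 kcal/mol at B3LYP-D3(BJ)/def2-SVP; 9.3 kcal/mol at ωB97M-V/def2-TZVP; the move, +2.7 kcal/mol. For that change the class's median is +2.0 kcal/mol over 42 steps computed alike; eight of ten lie between +1.5 kcal/mol and +2.7 kcal/mol; this step lies at the upper edge of that span. The barrier at B3LYP-D3(BJ)/def2-SVP with the class's median added came within 0.7 kcal/mol of the barrier at ωB97M-V/def2-TZVP in eight of ten or more of these steps: allow for as much on a next step of the class. For this step too the sum came within the allowance: 8.6 kcal/mol, 0.7 kcal/mol from its barrier at ωB97M-V/def2-TZVP; taken as it is, the barrier at B3LYP-D3(BJ)/def2-SVP misses that at ωB97M-V/def2-TZVP by 2.7 kcal/mol; this step is one of the 42 steps counted.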